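Student: How high is the barrier when `CNC(=O)CO` splits into `CN=C=O` and `CO`, and what does the saddle point look like?

Tutor: Let me begin with what a forecaster could see, and what stayed hidden. It had the drawn structures, the list of bonds that change, the method and the medium. It saw nothing of the results. With labels the step is `C[NH:2][C:5](=O)[CH2:4]O>>C[N:2]=[C:5]=O.O[CH3:4]`. In the reactant, N2 carries a methyl group and H2 and is bonded to the carbonyl carbon C5, and C5 is bonded to C4, which bears the hydroxyl group. Between reactant and products, N2-H2 breaks, C5-C4 breaks, and C4-H2 forms. The drawn N2-C5 bond rises to a double bond. The four reacting atoms N2, H2, C4 and C5 make a ring of four atoms at the transition state.

Now the forecaster's reasoning. The forecaster reasoned that a hydrogen moving inside so small a ring would be poorly bonded to both of its partners. It reasoned that the carbon-carbon single bond to be given up is strong, and it thought that the hydroxyl group on C4 would help only weakly. The forecaster held that the lone pair on nitrogen should assist by feeding the new nitrogen-carbon double bond. From this it expected a high barrier of the kind it associated with unimolecular four-centre eliminations. The forecaster judged the step to cost energy overall, so it expected a late transition state. For the geometry it expected C5-C4 to be stretched a long distance from its single-bond length. It expected the new C4-H2 contact still to be long.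

Next, the geometry of the calculation. For reference, the reactant has C5-C4 measuring 1.53 Å in the reactant as the data set optimised it and N2-H2 measuring 1.01 Å. The calculation gives C4-H2 at 1.39 Å and N2-H2 at 1.32 Å and C5-C4 at 1.97 Å at the transition state. The new bond can be held against C4-H2 measuring 1.10 Å in the products as the data set optimised them together. The saddle point has a single imaginary frequency of 1930i cm-1.

How far has each bond come? A word on definitions: bond orders are Wiberg bond orders in the IAO basis and charges are IAO charges, at B3LYP-D3(BJ)/def2-SVP on the data set's geometries. On the two breaking bonds: N2-H2 has made 59% of its change in bond order at the transition state, and C5-C4 has made 59% of its change in bond order. On the forming bond: C4-H2 has made 32% of its change in bond order. The calculation also gives a bond order of 1.50 for N2-C5. For the average: the three forming and breaking bonds have made 50% of their change in bond order on average.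

Now we need energies, and a convention for them: what follows is electronic energy at ωB97X-D3/def2-TZVP in the gas phase wherever nothing else is named, with each barrier counted from the reactant as the data set optimised it. The energies at ωB97X-D3/def2-TZVP are those of the data set of Grambow, Pattanaik and Green; the set checked that the motion of the imaginary mode fits the bonds that change and reports no path followed down from the saddle point; bond orders, charges and any energy named at B3LYP-D3(BJ)/def2-SVP are ours, on the data set's geometries. The calculation gives a 93.7 kcal/mol barrier in electronic energy at ωB97X-D3/def2-TZVP in the gas phase (above the reactant as the data set optimised it). For the two sides it gives a reaction energy of 16.9 kcal/mol in electronic energy at ωB97X-D3/def2-TZVP in the gas phase (between the two sides as the data set optimised them). The way back has a 76.9 kcal/mol reverse barrier in electronic energy at ωB97X-D3/def2-TZVP in the gas phase (above the products as the data set optimised them together, as one complex).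

That leaves the verdicts, guess by guess. On the height of the barrier: the blind forecast of 68.0 kcal/mol for the barrier in electronic energy at ωB97X-D3/def2-TZVP in the gas phase (above the reactant as the data set optimised it) came out 25.7 kcal/mol too low. On the forming bond: the blind forecast of 1.48 Å for C4-H2 at the transition state came out 0.09 Å too long, which counts as a hit. On the breaking carbon-carbon bond: the forecast of 2.12 Å for C5-C4 came out 0.15 Å too long, which counts as a hit. On the character of the saddle point: the blind forecast that the transition state would be late does not hold: this is a central transition state.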